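Read the bonds to be made and broken straight off `[H]/[O+:4]=[C-:9]\[CH:1](C(N)=O)[C:2](=C)N>>C=[C:2](N)/[C:9]([OH:4])=[CH:1]/C(N)=O`: C9-C2 forms and C2-C1 breaks. A class here gathers steps in which the same bonds change; in this step a carbon-carbon bond forms, a carbon-carbon bond breaks, a carbon-carbon single bond becomes a double bond and a carbon-oxygen double bond becomes a single bond; its fellow members are steps that start from one molecule, from a public data set, recomputed here. In the steps of one class the same bonds change and the same ones share an atom; the members have at most 10 non-hydrogen atoms.

What is the reactant, then? It is an open chain that ends in C9, a carbon with two neighbours, C1 and O4, and a formal negative charge. O4 carries the formal positive charge and a hydrogen, and it is drawn with a double bond to C9. What sits on C1? One hydrogen, a carboxamide group and C2. And on C2? An amino group and a methylene end, joined to C2 by a double bond. The unit of C2 with these two groups changes its carbon, from C1 to the neighbouring C9. C9-O4 drops to a single bond, C9-C1 rises to a double bond, and both formal charges are gone. What is new in the product, a diene? C9 now bears a hydroxyl group, C2 and the double bond to C1, and C1 has lost its bond to C2. How many atoms make up the ring at the saddle point? Three of the four labelled atoms form it, and the other labelled atom lies outside it.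

The two barriers are taken from the minimum at the reactant end of the path; one level serves throughout, B3LYP-D3(BJ)/def2-SVP in the gas phase, for geometries and harmonic frequencies too; in this class one molecule passes through the saddle point. The zero-point energy is the vibrational energy left at absolute zero; the saddle point's share less the starting point's is added to the electronic barrier. -0.9 kcal/mol: that is the correction of this step, whose barrier is 33.6 kcal/mol in electronic energy and 32.7 kcal/mol with zero-point energy. 46 steps counted for the class: a median correction of -1.1 kcal/mol, four in five between -1.9 kcal/mol and -0.7 kcal/mol; this step's correction lies inside that range. The rule to carry over: electronic barrier less 1.1 kcal/mol gives the barrier with zero-point energy, within 0.8 kcal/mol for at least four in five counted steps. Here: 33.6 kcal/mol less 1.1 kcal/mol leaves 32.5 kcal/mol, against 32.7 kcal/mol computed: 0.2 kcal/mol apart, inside the margin.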